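`COC(=O)[C:3]#[N+:2][N-:5]C.COB(OC)[C:1]#[CH:9]`

Two bonds have to be made, C3-C1 and N5-C9, and none has to be broken. The reaction as drawn is `COC(=O)[C:3]#[N+:2][N-:5]C.COB(OC)[C:1]#[CH:9]>>COB(OC)[c:1]1[c:3](C(=O)OC)[n:2][n:5](C)[cH:9]1`. The step drawn here, read from left to right, is a 1,3-dipolar cycloaddition of a nitrile imine to an alkyne. The molecule `C[N-:5][N+:2]#[C:3]C(=O)OC` has C3 carrying the ester group and drawn with a triple bond to N2; N2 bears a formal positive charge and is joined to N5, which bears a formal negative charge and a methyl group. The molecule `[CH:9]#[C:1]B(OC)OC` has C1 carrying a boron atom with two methoxy groups and drawn with a triple bond to C9, and C9 carries a hydrogen atom. C3, N2 and N5 make a chain of three atoms, C1 and C9 a unit of two atoms, and the new bonds join the ends of the chain to the ends of the unit, so a ring closes. The product `COB(OC)[c:1]1[cH:9][n:5](C)[n:2][c:3]1C(=O)OC` holds a five-membered ring of C1, C3, N2, N5 and C9, with the boron atom on C1, the ester group on C3, the methyl group on N5 and the hydrogen atom on C9. C1 and C3 are neighbours in this ring, so the boron atom and the ester group stand on adjacent ring atoms. C3-N2 and C1-C9, both drawn triple in the starting molecules, stand in the ring, and N2-N5 stands in it as well.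

Throughout, barriers are counted from the complex of the two partners; unless something else is named they are given in electronic energy, in the gas phase, at B3LYP-D3(BJ)/def2-SVP. For the bonds, charges are IAO charges and bond orders are Wiberg bond orders in the IAO basis. How high is the barrier on the way from the two molecules to this ring? The calculation gives an 8.0 kcal/mol barrier at B3LYP-D3(BJ)/def2-SVP in the gas phase, in electronic energy, above the complex of the two partners, and beside it stands a 10.3 kcal/mol barrier at ωB97M-V/def2-TZVP//B3LYP-D3(BJ)/def2-SVP in the gas phase, in electronic energy, above the complex of the two partners. Where on the path does the transition state lie? The transition state is reached at 23% of the stretch of the path in which the bonds change. The pairs of atoms to look at there are C3 with C1 and N5 with C9. 23% into the stretch of the path in which the bonds change, the electronic energy at B3LYP-D3(BJ)/def2-SVP in the gas phase stands at 8.0 kcal/mol above the complex of the two partners; C3-C1 is 2.38 Å long (bond order 0.19), N5-C9 is 2.37 Å long (0.20). How does this transition state stand on the scale from early to late? At the transition state the two forming bonds stand, on average, at 15% of their change in bond order; under 40% counts as early and over 60% as late, so it is early; the per cent of the stretch measures something else, the place on the way. Along the path the bonds change in one stage.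

Attention then returns to C3-C1 and N5-C9, the two bonds of the ring that join the starting molecules. 75% into the stretch of the path in which the bonds change, the electronic energy at B3LYP-D3(BJ)/def2-SVP in the gas phase stands at 41.5 kcal/mol below the complex of the two partners; C3-C1 is 1.68 Å long (bond order 0.97), N5-C9 is 1.78 Å long (0.89). The path goes on beyond the point at 75% of that stretch: the energy there is still 60.4 kcal/mol above the minimum at the product end of the path. The step has a reaction energy of -101.9 kcal/mol at B3LYP-D3(BJ)/def2-SVP in the gas phase, in electronic energy, between the minima at the two ends of the path.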